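How high is the barrier for this ring to lose sulfur dioxide on the endo path and on the exo path, and what sets the two paths apart?

Good question; let us begin with the drawing, before any energy. The reactant is `C[C:9]1=[C:2](c2ccc(C#N)cc2)[CH2:3][O:6][S@:7](=O)[CH2:4]1`. Follow the ring round: C9, C2, C3, O6, S7, C4, and back to C9, six atoms in all. C9 and C2 are joined by the double bond of the ring. C9 bears a methyl group, and C2 bears a phenyl ring with a cyano group at its para position. Neither group stands on C3 or C4. Those two are plain methylene carbons: C3 is tied to O6, and C4 is tied to S7. S7 also carries a second oxygen outside the ring.

Now the change itself: `C[C:9]1=[C:2](c2ccc(C#N)cc2)[CH2:3][O:6][S@:7](=O)[CH2:4]1>>C[C:9]([C:2](c1ccc(C#N)cc1)=[CH2:3])=[CH2:4].O=[S:7]=[O:6]`. Read it bond by bond. C4-S7 breaks and C3-O6 breaks. C4-C9 rises to a double bond, C2-C3 rises to a double bond, and C9-C2 drops to a single bond. O6-S7 gains double-bond character. What leaves is `O=S=O`, and what stays is the diene `C=C(C)C(=C)c1ccc(C#N)cc1`.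

Both paths make these same changes, from the same reactant to the same products. The drawing alone does not tell them apart: one path goes by the name endo, the other by the name exo. In each, the reacting atoms form a ring of six atoms at the transition state.

The forecaster pictured the lone pairs of the oxygen outside the ring lying over C2 and C9 in the endo shape. It reasoned that this contact would stabilise the endo transition state. The forecaster thought that the exo shape would gain nothing from such a contact. The forecaster expected that the endo path would have the lower barrier. The forecaster guessed a figure for the gap as well.

Energies are given in electronic energy at ωB97M-V/def2-TZVP//B3LYP-D3(BJ)/def2-SVP in the gas phase, unless something else is named, and a barrier is counted from the reactant at its lowest located minimum. On the order of the two barriers, the blind forecast that the endo path would have the lower barrier holds: the barrier in electronic energy above the reactant at its lowest located minimum at ωB97M-V/def2-TZVP//B3LYP-D3(BJ)/def2-SVP in the gas phase on the endo path, 22.7 kcal/mol, is lower than that on the exo path, 26.6 kcal/mol. The blind forecast of 1.5 kcal/mol for the gap by which the endo path would lie below the other, both barriers taken in electronic energy above the reactant at its lowest located minimum at ωB97M-V/def2-TZVP//B3LYP-D3(BJ)/def2-SVP in the gas phase, came out 2.4 kcal/mol too small. The endo path is favoured over the exo path, of the paths computed, and the barrier in electronic energy above the reactant at its lowest located minimum at ωB97M-V/def2-TZVP//B3LYP-D3(BJ)/def2-SVP in the gas phase of the endo path lies 3.9 kcal/mol below that of the exo path.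

What do the two transition states look like? Charges are IAO charges and bond orders are Wiberg bond orders in the IAO basis, at B3LYP-D3(BJ)/def2-SVP. The transition state is central in both paths. Start with the bond to sulfur on each path. On the endo path, C4-S7 stands at 48% of its change in bond order at the endo transition state, and the charge there is 1.27 e on S7. On the exo path, C4-S7 stands at 53% of its change in bond order at the exo transition state, and the charge there is 1.25 e on S7. Elsewhere in the reacting ring, the two paths are about the same in the share of its change in bond order that C3-O6 has made, the charge on C4, the charge on C3 and the charge on O6, all at the transition state.

At the end of both paths stand the same two products, and the reaction energy in electronic energy between the separate, relaxed molecules of the two sides at ωB97M-V/def2-TZVP//B3LYP-D3(BJ)/def2-SVP in the gas phase on the exo path, 9.7 kcal/mol, and that on the endo path, 9.7 kcal/mol, are about the same. One more pair of barriers remains: the barrier in electronic energy above the reactant at its lowest located minimum at B3LYP-D3(BJ)/def2-SVP in the gas phase on the exo path, 21.0 kcal/mol, is higher than that on the endo path, 17.7 kcal/mol.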